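In `[N-:8]=[N+:4]=[O:3].O=C(Oc1ccccc1)[CH:7]=[CH2:1]>>O=C(Oc1ccccc1)[C@@H:7]1[O:3][N:4]=[N:8][CH2:1]1`, C7 of the alkene carries one hydrogen and the ester group, whose carbonyl carbon is bonded to an oxygen bearing a phenyl ring; C1, the other alkene carbon, is a methylene end. In nitrous oxide, O3 and N8 are the two ends of an unbranched three-atom chain, with the formal positive charge on N4 at its centre and the formal negative charge on N8. As drawn, from left to right, this step is a 1,3-dipolar cycloaddition of nitrous oxide to an alkene.

Which end of the chain bonds to which carbon? O3-C7 forms at the carbon bearing the ester group, and N8-C1 forms at the methylene end.

What becomes of the bonds already in place? C7-C1 drops to a single bond, and O3-N4 drops to a single bond. The product as drawn carries no formal charge on N4 or N8.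

What kind of molecule results? The product is a ring of five atoms, and C7 is a stereocentre as drawn, its four neighbours being the ester carbon, O3, C1 and one hydrogen.

Each barrier stands above the separated molecules; the structures are the gas-phase ones throughout, and a solvent model is laid on them in single-point calculations; the level is B3LYP-D3(BJ)/def2-SVP throughout, and the kind of energy is electronic. This step has a barrier of 23.2 kcal/mol in a conductor-like polarizable continuum model of acetonitrile and one of 21.3 kcal/mol in the SMD (solvation model based on density) continuum model of acetonitrile, and the shift is -1.9 kcal/mol. Across the 284 steps counted in this class, the median shift of the barrier is -1.5 kcal/mol; eight of ten lie between -1.9 kcal/mol and -1.2 kcal/mol; this step, itself counted, lies at the lower edge of that span. Turning to a further step of this class, take 1.5 kcal/mol off the value in the conductor-like model of acetonitrile, and the result estimates that step's barrier in the SMD model of acetonitrile, in most cases within 0.4 kcal/mol (so far does the span reach from its median); the margin takes up the spread of the shift: how near a continuum model comes to a real solvent is another matter. On the present step 23.2 kcal/mol less 1.5 kcal/mol comes out at 21.7 kcal/mol; computed in the SMD model of acetonitrile, the barrier is 21.3 kcal/mol, and that leaves 0.4 kcal/mol, inside the margin; with nothing taken off the gap would be 1.9 kcal/mol.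

How often such an estimate holds was counted on some computed cases of the class; for further cases it may hold less often.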